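`C[C@H:9](C1CCC1)[OH:8].C1CC1[CH:5]=[O:3]`

Take four bonds, H9-C5, H8-O3, H9-C9 and O8-H8, and find them in the reaction as drawn: `C[C@H:9](C1CCC1)[OH:8].C1CC1[CH:5]=[O:3]>>C[C:9](C1CCC1)=[O:8].C1CC1[CH2:5][OH:3]`. Which of them have to be made, and which broken? H9-C5 and H8-O3 form, while H9-C9 and O8-H8 break. You can follow it on the drawing: H9 moves from C9 to C5, and H8 moves from O8 to O3. C9 carries a methyl group and a four-membered ring, and C5 carries a three-membered ring. With those two hydrogens gone, C9-O8 rises to a double bond, and with them arrived, C5-O3 drops to a single bond. As drawn, from left to right, this step is an uncatalysed transfer of two hydrogens from an alcohol to a carbonyl group.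

Where do the structures come from? The saddle point and the minima on both sides were optimised at B3LYP-D3(BJ)/def2-SVP, and every other level you meet today is a single point on those geometries. So you have two open questions. How high is the barrier at each level? And how far does each single point stand from the geometry's own level?

To fix the convention for this case, energies are given in electronic energy at B3LYP-D3(BJ)/def2-SVP in the gas phase and a barrier is counted from the separated molecules, unless something else is named. The calculation starts you off with a barrier that comes to 19.5 kcal/mol above the separated molecules, in electronic energy at B3LYP-D3(BJ)/def2-SVP in the gas phase. Now change the functional and the basis set, and you get a barrier that comes to 26.1 kcal/mol above the separated molecules, in electronic energy at M06-2X/6-31G(d)//B3LYP-D3(BJ)/def2-SVP in the gas phase. What comes from the next functional? Here you read a barrier that comes to 25.8 kcal/mol above the separated molecules, in electronic energy at ωB97X-D/6-311+G(d,p)//B3LYP-D3(BJ)/def2-SVP in the gas phase. Keep that functional, change the basis set, and the single point delivers a barrier that comes to 25.8 kcal/mol above the separated molecules, in electronic energy at ωB97X-D/def2-TZVP//B3LYP-D3(BJ)/def2-SVP in the gas phase.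

What about the two sides of the step? Begin again with the geometry's own level, which has a reaction energy of -0.6 kcal/mol between the separate, relaxed molecules of the two sides, in electronic energy at B3LYP-D3(BJ)/def2-SVP in the gas phase. The next single point gives a reaction energy of -0.4 kcal/mol between the separate, relaxed molecules of the two sides, in electronic energy at M06-2X/6-31G(d)//B3LYP-D3(BJ)/def2-SVP in the gas phase. After that you find a reaction energy of -2.1 kcal/mol between the separate, relaxed molecules of the two sides, in electronic energy at ωB97X-D/6-311+G(d,p)//B3LYP-D3(BJ)/def2-SVP in the gas phase. The remaining one comes to a reaction energy of -2.1 kcal/mol between the separate, relaxed molecules of the two sides, in electronic energy at ωB97X-D/def2-TZVP//B3LYP-D3(BJ)/def2-SVP in the gas phase.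

Now back to the barrier, with the levels in the same order, for the second question. With B3LYP-D3(BJ)/def2-SVP as the reference, M06-2X/6-31G(d)//B3LYP-D3(BJ)/def2-SVP gives a barrier, counted from the separated molecules, that is 6.6 kcal/mol higher, in electronic energy in the gas phase. For the next single point, with B3LYP-D3(BJ)/def2-SVP as the reference, ωB97X-D/6-311+G(d,p)//B3LYP-D3(BJ)/def2-SVP gives a barrier, counted from the separated molecules, that is 6.3 kcal/mol higher, in electronic energy in the gas phase. And for the remaining one, with B3LYP-D3(BJ)/def2-SVP as the reference, ωB97X-D/def2-TZVP//B3LYP-D3(BJ)/def2-SVP gives a barrier, counted from the separated molecules, that is 6.3 kcal/mol higher, in electronic energy in the gas phase.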